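What can I say about this barrier before anything is computed for this molecule? I start with the drawings. One partner is `C/[CH:1]=[CH:7]\N`, with a double bond between C1 and C7. C1 carries the methyl group, C7 the amino group. The other partner is `N=[C:6]=[O:2]`, where C6 stands between a nitrogen and O2. The product is `[H]/N=[C:6]1/[O:2][CH:1](C)[CH:7]1N`.

I read off the changes. C7-C6 forms. C1-O2 forms. That makes two new bonds. C7-C1 drops to a single bond. C6-O2 drops to a single bond. The nitrogen on C6 keeps its double bond and ends up outside the ring. The reacting atoms C1, C7, C6 and O2 form a ring of four atoms at the transition state.

Now I need relatives of this reaction. What do the members share?

The members of the class share this much: C7-C6 and C1-O2 form, and C7-C1 and C6-O2 change their bond order, from two reactant molecules, in the RGD1 data set, computed anew at B3LYP-D3(BJ)/def2-SVP. Nothing else is shared by rule. The numbers of the class are counted over 40 of the reactions of this class from the RGD1 data set that we have computed anew, each with a path of our own that joins its two ends.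

I take geometry before energy. How long are the two forming bonds at a saddle point like this one? For the carbon-carbon contact the collection has a median C7-C6 length of 1.84 Å at the transition states of the class, and the upper end is marked by a 90th-percentile C7-C6 length of 2.07 Å. For the carbon-oxygen contact I note a median C1-O2 length of 2.13 Å.

What does that give for my case? On the carbon-carbon side, the class card's estimate of 1.85 Å for C7-C6 at the transition state, made without this reaction, came out 0.07 Å too long. On the carbon-oxygen side, the class card's estimate of 2.12 Å for C1-O2 at the transition state, made without this reaction, came out 0.05 Å too short. The optimised saddle point itself has 1.78 Å for C7-C6 and 2.17 Å for C1-O2 at the transition state.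

Which of the two new bonds has come further there? I fix the yardstick: by bond order is meant the Wiberg bond order in the IAO basis, at B3LYP-D3(BJ)/def2-SVP. By that yardstick, at the transition state, C7-C6 is further along than C1-O2. Where on the path does the saddle point lie? In the calculation, this is a central transition state.

Geometry is done. I move on to energy and settle the convention: what follows is electronic energy at ωB97M-V/def2-TZVP on geometries from B3LYP-D3(BJ)/def2-SVP in the gas phase wherever nothing else is named, with each barrier counted from the complex of the two partners.

My anchor is a median barrier of the class of 58.0 kcal/mol in electronic energy above the complex of the two partners. How wide is the spread below it? The near edge is a 10th-percentile barrier of the class of 35.1 kcal/mol.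

How far can I trust a median used this way? Tested on its own members, the card shows a mean absolute error of 12.3 kcal/mol for the card's own estimate of the barrier in electronic energy (the median of the other members), each member left out in turn. As a count of close hits, for 5% of the members the left-out estimate lies within two kcal/mol of the calculated barrier.

Now the test on my reaction: the class card's estimate of 57.3 kcal/mol for the barrier in electronic energy above the complex of the two partners at ωB97M-V/def2-TZVP//B3LYP-D3(BJ)/def2-SVP in the gas phase, made without this reaction, came out 5.6 kcal/mol too low.

What does the calculation of this reaction itself say? From end to end the path has a reaction energy of 13.4 kcal/mol in electronic energy between the minima at the two ends of the path at ωB97M-V/def2-TZVP//B3LYP-D3(BJ)/def2-SVP in the gas phase. The climb to the four-atom ring comes out as a barrier of 62.9 kcal/mol in electronic energy above the complex of the two partners at ωB97M-V/def2-TZVP//B3LYP-D3(BJ)/def2-SVP in the gas phase.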